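Question: follow the addition of `CC(=O)O` to `N=C=O` along its reaction path, and say where the transition state lies, how high it stands and how the two new bonds stand at the top and near the end.

At the reactant end there are two separate molecules. In `C[C:3](O)=[O:9]` the carbon C3 carries a methyl group, a hydroxyl group and the doubly bonded oxygen O9. In `N=[C:7]=[O:2]` the carbon C7 stands between a nitrogen and the oxygen O2, doubly bonded to each. The product is `C[C:3]1(O)[O:2][C:7](=N)[O:9]1`. Reading one drawing against the other gives the list of changes. C3-O2 forms. O9-C7 forms. C3-O9 drops to a single bond, and C7-O2 drops to a single bond as well. The double bond from C7 to nitrogen, the methyl group and the hydroxyl group are drawn the same on both sides. The four reacting atoms C3, O2, C7 and O9 close a ring of four atoms, and the transition state has that same ring.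

Three things are open. Where on the path does the transition state lie? Do the bonds change in a single sweep or in separate phases? How high is the barrier?

Two conventions come in at this point. For the bonds, by bond order is meant the Wiberg bond order in the IAO basis. For the heights, energies are given in electronic energy at B3LYP-D3(BJ)/def2-SVP in the gas phase, unless something else is named, and a barrier is counted from the complex of the two partners.

On the course of the path the calculation gives a plain statement: along the path the bonds change in one stage. Each new bond has its own marker on this scale. For the carbonyl oxygen of the acid and the central carbon of the other partner, the calculation gives that O9-C7 is half changed at 49% of the stretch of the path in which the bonds change. For the other ring bond, C3-O2 is half changed at 62% of that stretch.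

Now the top of the path. According to the calculation, the transition state lies at 53% of that stretch, and judged by how far the bond changes have come, the transition state is central. What there is to look at in the molecule here is the ring of four atoms itself, with its two new contacts: at 53% of the stretch of the path in which the bonds change the electronic energy at B3LYP-D3(BJ)/def2-SVP in the gas phase is 50.7 kcal/mol above the complex of the two partners, with C3-O2 at 1.94 Å (bond order 0.31), O9-C7 at 1.65 Å (0.55).

The height of this point is the barrier of the step. The calculation gives a 50.7 kcal/mol barrier in electronic energy above the complex of the two partners at B3LYP-D3(BJ)/def2-SVP in the gas phase. With the energy taken again on the same geometry, it gives a 48.3 kcal/mol barrier in electronic energy above the complex of the two partners at ωB97M-V/def2-TZVP//B3LYP-D3(BJ)/def2-SVP in the gas phase.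

Beyond the top, the thing to look at is the same pair of ring bonds close to the product end, and the energy that goes with them. Here the calculation finds that at 97% of the stretch of the path in which the bonds change the electronic energy at B3LYP-D3(BJ)/def2-SVP in the gas phase is 33.1 kcal/mol above the complex of the two partners, with C3-O2 at 1.54 Å (bond order 0.79), O9-C7 at 1.39 Å (0.95).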